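The bond to be made and the bond to be broken can be read from the labelled reaction `Fc1ccc(C[S:8][O:3][CH2:2][C:4]#[CH:5])cc1>>Fc1ccc(C[S@:8]([CH:5]=[C:4]=[CH2:2])=[O:3])cc1`. The step drawn here, read from left to right, is a [2,3]-sigmatropic rearrangement of a propargylic sulfenate to an allenyl sulfoxide. The bond to be made is C5-S8, between the terminal alkyne carbon and sulfur; the bond to be broken is C2-O3, between the propargylic methylene carbon and oxygen. In the reactant `[CH:5]#[C:4][CH2:2][O:3][S:8]Cc1ccc(F)cc1`, S8 is a divalent sulfur with two single bonds, one to O3 and one to the methylene carbon of a para-fluorobenzyl group. The benzene ring of that group has six carbon atoms and carries fluorine para to the methylene carbon. O3 links S8 to C2, which bears two hydrogens and is joined to the alkyne carbon C4. C4 is triple-bonded to C5, which bears one hydrogen. The atoms S8, O3, C2, C4 and C5 thus make an open chain, with S8 and C5 at its two ends. At the saddle point, these reacting atoms form a ring of five atoms. Three further bonds change in order: C4-C2 rises to a double bond, O3-S8 rises to a double bond, and C5-C4 drops to a double bond. The product `[CH2:2]=[C:4]=[CH:5][S@:8](=[O:3])Cc1ccc(F)cc1` is an allene with C4 at its centre and C2 as a methylene end, while C5 keeps its hydrogen and now bears sulfur. S8 now bears doubly bonded O3, C5 and the unchanged benzyl group, and it is drawn as a stereocentre of one defined configuration. On geometries from B3LYP-D3(BJ)/def2-SVP throughout: electronic energies in the gas phase, with barriers from the reactant at its lowest located minimum. From M06-2X/def2-TZVP to ωB97M-V/def2-TZVP this step's barrier goes from 24.5 kcal/mol to 22.9 kcal/mol: by -1.6 kcal/mol. The 42 steps of its class computed alike show -1.7 kcal/mol in the median for that change, eight of ten between -2.4 kcal/mol and -1.3 kcal/mol: this step lies inside that span. A next step of this class computed alike: its barrier at M06-2X/def2-TZVP plus the class's median, give or take 0.7 kcal/mol, is what to expect at ωB97M-V/def2-TZVP: it held in eight of ten or more of these steps. For this step the sum is 22.8 kcal/mol and the barrier at ωB97M-V/def2-TZVP 22.9 kcal/mol: 0.1 kcal/mol apart, within the allowance; with nothing added the two barriers lie 1.6 kcal/mol apart; this step is itself among the 42 steps counted.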